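Let us put the step on the board: `C[C@H]1c2c(CO[C@@H]1C)c(O)c([C@]([O-:2])(OC)[NH2+:7]CCC)c(O)c2C.c1cc[nH:9][c:1](=[O:4])c1>>[C@H]1([C@@H](C)c2c(c(c(c(O)c2C)[C@](OC)([NH:7]CCC)[OH:2])O)CO1)C.c1cc[c:1]([OH:4])[n:9]c1`. The forecaster thought that the pyridone would serve as a shuttle across the substrate. The forecaster reasoned that the gas phase would stabilise the charge-separated substrate very poorly. It argued that the alkoxide O2 would be a strong base. Neutralising the charges should release a great deal of energy. That release should outweigh the price of the less favourable pyridone tautomer. The step should therefore be strongly downhill. The barrier should then be nothing more than the lip that keeps the substrate a minimum.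

For the transition state, the forecaster expected H9 to run ahead of H7 because the alkoxide should be the strongest driving force. It expected H9 to be largely delivered to O2. The pyridone ring should gain anionic character, which should then pull on H7. The forecaster reasoned that the ammonium proton should follow and not lead, so N7-H7 should be stretched only modestly.

Now back to the drawing itself. N7 carries a positive formal charge and O2 a negative one, and both sit on the carbon that also bears the methoxy group and the aryl ring. In the pyridone, H9 sits on N9, and O4 is the carbonyl oxygen on C1. O2-H9 and H7-O4 form; N7-H7 and N9-H9 break.

In kind, the step is a proton relay by way of 2-pyridone that turns a zwitterionic tetrahedral adduct into the neutral one.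

Behind both geometries and energies stands OrbMol v2, a neural network potential.

One convention before we go on: energies are gas-phase electronic energy, counted from the starting minimum, unless noted; at the reactant end the molecules form a single complex.

For the climb to the saddle point, the computation yields a barrier that comes to 5.9 kcal/mol. The blind guess of 2.5 kcal/mol for the barrier came out 3.4 kcal/mol too low. The step as a whole carries a -0.8 kcal/mol reaction energy from the first minimum to the last, the products staying together as one complex. At this level, and counted from the starting complex, the step is less downhill than the forecaster expected. The path was traced from one starting conformer.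

Now the geometry, and we begin with the two nitrogen-hydrogen bonds. The board carries N7-H7 at 1.05 Å in the path's first minimum and an N9-H9 distance of 1.05 Å at the start of the path. Opposite them we write an O2-H9 distance of 1.00 Å at the path's end and an H7-O4 distance of 1.00 Å at the end of the path.

Now the transition state, bond by bond, on the pyridone side. We see an H7-O4 distance of 1.43 Å in the transition structure and an N9-H9 distance of 1.35 Å in the transition state. Wiberg bond orders stem from GFN2-xTB. For the same pair we write a bond order of 0.22 for H7-O4 at the saddle and a bond order of 0.36 for N9-H9, and beside them a bond order of 1.37 for O4-C1.

We turn to the oxygen of the substrate, where the optimised structure has a bond order of 0.50 for O2-H9 and an O2-H9 distance of 1.16 Å at the transition state. The guess of 1.20 Å for O2-H9 proved 0.04 Å too long.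

Over at the nitrogen of the substrate, the computed structure has a bond order of 0.66 for N7-H7 and an N7-H7 distance of 1.12 Å at the saddle point. The guess of 1.15 Å for N7-H7 was 0.03 Å too long. The potential aims to copy ωB97M-V with def2-TZVPD. To match DFT on like steps, the energy of the saddle point was lowered by three tenths of a kcal/mol.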